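Take `C[SiH:4](C)[O:5]/[CH:7]=[CH:3]\[CH:6]=[N:2]\C1CC1>>C[SiH:4](C)[N:2](C1CC1)/[CH:6]=[CH:3]\[CH:7]=[O:5]` and name the bonds that have to be made and broken: N2-Si4 has to form, and O5-Si4 has to break. The step drawn here, read from left to right, is a 1,5-shift of a silyl group from oxygen to nitrogen. What does the reactant hold? Read it from the silicon end. Si4 bears two methyl groups and one hydrogen, and its fourth bond goes to O5. O5 is joined to C7; C7 carries one hydrogen and is double-bonded to C3; C3 carries one hydrogen and is singly bonded to C6; C6 carries one hydrogen and is double-bonded to N2. So you have an open chain of five atoms, O5, C7, C3, C6 and N2, with the silicon on its oxygen end and an imine nitrogen on its other end. How do the two ends stand as drawn? O5 has two single bonds, one to Si4 and one to C7. N2 has a double bond to C6 and a single bond to the cyclopropyl group. Neither side of the reaction carries a formal charge.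

Which bonds change besides the two at silicon? Four, all along the chain. C6-C3 rises to a double bond, and C7-O5 rises to a double bond. N2-C6 drops to a single bond, and C3-C7 drops to a single bond. What stays put? The two methyl groups and the hydrogen on Si4, the cyclopropyl group on N2, and the hydrogens on the three chain carbons are on the same atoms on both sides of the arrow.

And what is new in the product? N2 now has three single bonds, to Si4, to C6 and to the cyclopropyl group, and O5 has lost its silicon and is the oxygen of an aldehyde group at C7.

Counted from the reactant at its lowest located minimum; in this class one molecule passes through the saddle point; all at B3LYP-D3(BJ)/def2-SVP, geometries and harmonic frequencies too, as an ideal gas at 298.15 K and 1 atm. The Gibbs free energy of activation is the electronic barrier plus the changes in zero-point energy and thermal enthalpy, plus the entropy term, which is minus the temperature times the change in entropy. The barrier goes from 6.0 kcal/mol in electronic energy to 9.7 kcal/mol in free energy: by +3.7 kcal/mol. By itself the entropy term is +3.7 kcal/mol: on one molecule's way to the saddle point, translation and nearly all rotation stay as they were. 46 reactions counted for the class: a median correction of +2.3 kcal/mol, four in five between +1.7 kcal/mol and +3.6 kcal/mol; here it lies over that range. Adding 2.3 kcal/mol to the electronic barrier of each of these reactions gave the one in free energy to within 1.3 kcal/mol in at least four cases in five: the margin to keep. Here: 8.3 kcal/mol by the sum, 9.7 kcal/mol by the calculation: 1.4 kcal/mol apart, outside the margin.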